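`C[c:4]1[cH:3]o[c:9](N)[c:2]1N`

What can be read off the drawings alone? Both members are furans with an amino group on C9, a methyl group on C4 and a hydrogen on C3. The amino member is `C[c:4]1[cH:3]o[c:9](N)[c:2]1N` and the methyl member is `C[c:4]1[cH:3]o[c:9](N)[c:2]1C`. The one group that varies stands on C2. C2 is bonded to C9, and C9 is one end of the bond that forms. The other end, C3, sits across the ring, beside the oxygen. As C9-C3 closes, the ring oxygen ends up in a three-membered ring fused to a four-membered carbon ring, as in `CC1=C(N)[C@]2(N)O[C@H]12`.

What would somebody say who had only these drawings? The forecaster reasoned that the ring distortion common to both members should make up the bulk of the barrier. It reasoned that two neighbouring amino groups would repel one another in the flat reactant and would place it high in energy. The forecaster expected the amino group on C2 to become part of an enamine with C2-C4 as the ring closes, an arrangement that should already help at the transition state. It thought that such a group could also take up positive character on the carbon framework. The amino member would thus have the lower barrier, with a gap that the forecaster expected to be limited by the shared ring distortion.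

An energy needs its convention: unless something else is named, an energy here is an electronic energy at ωB97M-V/def2-TZVP on geometries from B3LYP-D3(BJ)/def2-SVP in the gas phase, and a barrier is counted from the minimum at the reactant end of the path. On the order of the two members, the blind forecast that the amino member would have the lower barrier does not hold: the barrier in electronic energy above the minimum at the reactant end of the path at ωB97M-V/def2-TZVP//B3LYP-D3(BJ)/def2-SVP in the gas phase for the amino member, 86.4 kcal/mol, is higher than that for the methyl member, 85.2 kcal/mol. From one member to the other, the barrier in electronic energy above the minimum at the reactant end of the path at ωB97M-V/def2-TZVP//B3LYP-D3(BJ)/def2-SVP in the gas phase of the amino member lies 1.2 kcal/mol above that of the methyl member. As for the size of the gap, the blind forecast of 2.0 kcal/mol for the gap by which the amino member would lie below the other, both barriers taken in electronic energy above the minimum at the reactant end of the path at ωB97M-V/def2-TZVP//B3LYP-D3(BJ)/def2-SVP in the gas phase, came out 3.2 kcal/mol too large.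

What has to be known next is where each step ends. In the calculation, the reaction energy in electronic energy between the minima at the two ends of the path at ωB97M-V/def2-TZVP//B3LYP-D3(BJ)/def2-SVP in the gas phase for the methyl member, 60.9 kcal/mol, is higher than that for the amino member, 57.4 kcal/mol.

Then the saddle points themselves. The varied group stands next to C9. The bond to ask about is C9-C3. One definition is needed: by bond order is meant the Wiberg bond order in the IAO basis, at B3LYP-D3(BJ)/def2-SVP. How far has this bond come? For the two members side by side, the share of its change in bond order that C9-C3 has made at the transition state of the methyl member, 42%, and that at the transition state of the amino member, 38%, are about the same. On the position along the path, the transition state of the amino member is early, and the transition state of the methyl member is central. How long is the bond at that point? The optimised structures say that C9-C3 at the transition state of the methyl member, 1.86 Å, is shorter than that bond at the transition state of the amino member, 1.93 Å.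

Does this distance go along with the barrier in the pair?

In this pair the lower barrier in electronic energy above the minimum at the reactant end of the path at ωB97M-V/def2-TZVP//B3LYP-D3(BJ)/def2-SVP in the gas phase goes with the shorter C9-C3 distance at the transition state.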